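Here are the structures the forecaster saw: `[c:2]1([Cl:3])c2c(ccc1)nc(oc2=O)COc1ccc(cc1)F.c1c[n-:9]cc1>>[c:2]1(-[n:9]2cccc2)cccc2nc(oc(c12)=O)COc1ccc(F)cc1.[Cl-:3]`. What came to mind at once? The forecaster reasoned that the lactone carbonyl on the ring carbon next to C2 could take up negative charge as the ring was attacked.

The drawing shows an attack by an anion on a halogen-bearing aromatic carbon.

Now read the drawing with me. C2 carries Cl3 on the benzo ring of a fused bicycle, and N9 is the negatively charged nitrogen of a five-membered ring. C2-N9 forms. C2-Cl3 breaks, and Cl3 leaves as chloride.

What did the forecaster make of the barrier? The forecaster judged that single acceptor to be only moderate. It judged the pyrrolide a delocalised, fairly soft anion and a modest nucleophile. It thought the neighbouring carbonyl would impede attack at C2. The forecaster assumed that the two partners would be strongly bound by ion-dipole contacts. It reasoned that this binding would be partly lost at the saddle point. The forecaster concluded with a figure for the barrier from these points.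

And the transition state? The forecaster pictured C2-N9 there as substantially formed but longer than a normal single bond. It expected C2-Cl3 to be stretched as the ring carbon puckered and chloride began to depart. The forecaster guessed a length for each bond.

So what does the calculation say? The coordinates and energies rest on a neural network potential named OrbMol v2. Gas-phase electronic energy is meant, counted from the partners' complex, except where stated.

How high is the climb? The step comes out with a 22.3 kcal/mol barrier. The blind forecast of 20.0 kcal/mol for the barrier proved 2.3 kcal/mol too low. Set the products beside the reactants and you have a -27.8 kcal/mol reaction energy from the first minimum to the last, the products lying together as one complex. The path began from one starting conformer.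

Now you can look at the bonds. Charges and Wiberg bond orders were taken from GFN2-xTB. How far has each bond changed at the transition state? The calculation reports C2-N9 with a bond order of 0.35 in the transition structure and C2-Cl3 with a bond order of 0.96.

Take the length of the new bond. The computed structure has C2-N9 measuring 2.09 Å in the transition structure. The guess of 1.85 Å for C2-N9 lay 0.24 Å too short. In the product you find C2-N9 of length 1.41 Å at the product end of the path.

And the bond to chlorine? The reactant has a C2-Cl3 length of 1.73 Å at the path's start, and the computed saddle point shows a C2-Cl3 separation of 1.75 Å at the saddle. The forecast of 2.12 Å for C2-Cl3 lay 0.37 Å too long. The potential was trained to match ωB97M-V with def2-TZVPD. To agree with DFT on like steps, the energy of the saddle point was lowered by three tenths of a kcal/mol.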